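Question: in the reaction `FC(F)(F)c1cccc([C:3]#[N+:7][CH2-:6])c1.FC(F)(F)[C:5]#[N:1]>>FC(F)(F)c1cccc([C:3]2=[N:7][CH2:6][N:1]=[C:5]2C(F)(F)F)c1`, how high is the barrier, and where on the path does the transition state lie?

Two bonds have to be made, C3-C5 and C6-N1, and none is drawn as broken. On the left of the arrow stands a molecule in which C3 carries a benzene ring with a trifluoromethyl group on it. C3 is joined by a triple bond to N7, the atom with the formal positive charge, and N7 is bonded to C6, the methylene end with the formal negative charge. In the second molecule, C5 carries a trifluoromethyl group and is joined by a triple bond to N1. On the right of the arrow, C3 is bonded to C5 and C6 is bonded to N1, while the bond from C3 to N7 and C5-N1 are both drawn double. C6-N7 is drawn single on both sides of the arrow, and C6 is a methylene carbon between N7 and N1 on the right. The new ring has five members. The two ends of the ylide, C3 and C6, meet the two ends of the cyano group, C5 and N1.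

As drawn, from left to right, this step is a 1,3-dipolar cycloaddition of a nitrile ylide to a cyano group.

Two things remain open: the position of the transition state along the path, and the height of the barrier. To answer them, energies and bond orders are needed. Here the level is B3LYP-D3(BJ)/def2-SVP in the gas phase, energies are told in electronic energy and a barrier is measured from the complex of the two partners, save where something else is named. Charges are IAO charges and bond orders are Wiberg bond orders in the IAO basis.

To follow the path, watch C3 with C5 and C6 with N1: once 26% of the stretch of the path in which the bonds change lies behind, the electronic energy at B3LYP-D3(BJ)/def2-SVP in the gas phase has come to 2.2 kcal/mol above the complex of the two partners; C3-C5 measures 2.30 Å (bond order 0.23), C6-N1 measures 2.60 Å (0.14). Where does the transition state lie? The transition state is reached at 30% of the stretch of the path in which the bonds change. How high does it stand? The calculation finds a barrier that comes to 2.3 kcal/mol in electronic energy above the complex of the two partners at B3LYP-D3(BJ)/def2-SVP in the gas phase. Beside that stands a barrier that comes to 3.8 kcal/mol in electronic energy above the complex of the two partners at ωB97M-V/def2-TZVP//B3LYP-D3(BJ)/def2-SVP in the gas phase. Is this transition state early or late? Early or late is judged here by the bond orders: on average the two forming bonds have come 18% of their way at the transition state (early under 40%, late over 60%), which makes it early; the place on the way, in per cent of the stretch, is a second measure. Along the path the bonds change in one stage.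

Then turn again to C3-C5 and C6-N1: once 98% of the stretch of the path in which the bonds change lies behind, the electronic energy at B3LYP-D3(BJ)/def2-SVP in the gas phase has come to 50.7 kcal/mol below the complex of the two partners; C3-C5 measures 1.61 Å (bond order 0.96), C6-N1 measures 1.53 Å (0.96). From the point at 98% of that stretch the energy has 12.2 kcal/mol yet to fall to the minimum at the product end of the path. For the whole step the calculation gives a -62.9 kcal/mol reaction energy in electronic energy between the minima at the two ends of the path at B3LYP-D3(BJ)/def2-SVP in the gas phase.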